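`C[c:2]1[n:8][n:6][n:4](-c2cccc(Cl)c2)[n:1]1`

A methyl group sits on C2, the one carbon of the five-membered ring, and a chlorophenyl group with its chlorine in the meta position sits on N4. The other three ring atoms, N1, N6 and N8, carry no substituent. N1 stands between C2 and N4, while N6 and N8 form the neighbouring pair on the opposite side of the ring. The step as drawn is `C[c:2]1[n:8][n:6][n:4](-c2cccc(Cl)c2)[n:1]1>>C[C:2]#[N+:1][N-:4]c1cccc(Cl)c1.[N:8]#[N:6]`.

The step drawn here, read from left to right, is a loss of dinitrogen from a 2-substituted tetrazole to a nitrile imine.

C2-N8 and N4-N6 break, and the pair N6 and N8 leaves as dinitrogen. The methyl group stays on C2 and the chlorophenyl group stays on N4, with N1 between them in the nitrile imine.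

The forecaster reasoned that the barrier would have to pay for the loss of the ring's stabilization and for stretching two bonds at once. It thought the chlorophenyl group would lower the barrier somewhat by spreading the developing charge on N4, and it mistakenly expected the meta chlorine to cancel part of that, though a meta chlorine withdraws electrons and so helps to stabilize a negative charge on N4. The forecaster judged the nitrile imine to be a high-energy species, and it concluded that the transition state would be late. The forecaster reasoned that N4-N6 would be the weaker bond and that its cleavage would directly give the stabilized anionic nitrogen. It expected N4-N6 to lengthen earlier, with C2-N8 following in the same motion. The forecaster expected no intermediate, and it pictured one saddle and a single stage.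

Now to the path. The level is B3LYP-D3(BJ)/def2-SVP in the gas phase, the energies are given in electronic energy and a barrier is counted from the minimum at the reactant end of the path, unless something else is named. Bond orders are Wiberg bond orders in the IAO basis and charges are IAO charges. The two bonds to watch are C2-N8 and N4-N6. In the calculation, 2% into the stretch of the path in which the bonds change, the electronic energy at B3LYP-D3(BJ)/def2-SVP in the gas phase stands at 10.9 kcal/mol above the minimum at the reactant end of the path; C2-N8 is 1.37 Å long (bond order 1.28), N4-N6 is 1.44 Å long (1.15).

Do N4-N6 and C2-N8 change together, or one after the other? The blind forecast that N4-N6 would change before C2-N8 along the path holds: along the path C2-N8 lags behind N4-N6. N4-N6 reaches half of its change at 32% of the stretch of the path in which the bonds change, and C2-N8 reaches half of its change at 55% of that stretch.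

Back to C2-N8 and N4-N6: 49% into the stretch of the path in which the bonds change, the electronic energy at B3LYP-D3(BJ)/def2-SVP in the gas phase stands at 35.6 kcal/mol above the minimum at the reactant end of the path; C2-N8 is 1.58 Å long (bond order 0.83), N4-N6 is 2.12 Å long (0.43). The point at 49% of that stretch is not the path's end: its energy stands 18.4 kcal/mol above the minimum at the product end of the path. The calculation finds a reaction energy of 17.2 kcal/mol between the minima at the two ends of the path, in electronic energy at B3LYP-D3(BJ)/def2-SVP in the gas phase.

Where does the transition state lie? The transition state is reached at 60% of the stretch of the path in which the bonds change. The blind forecast that the transition state would be late holds: at the transition state the two breaking bonds stand, on average, at 68% of their change in bond order; under 40% counts as early and over 60% as late, so it is late; the per cent of the stretch measures something else, the place on the way.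

And how many stages does the path have? The blind forecast that the path would run in one stage holds: the path has a single stage.

How high is the saddle? The computed climb comes out as a barrier of 45.8 kcal/mol above the minimum at the reactant end of the path, in electronic energy at ωB97M-V/def2-TZVP//B3LYP-D3(BJ)/def2-SVP in the gas phase. On the path itself, the calculation gives a barrier of 38.3 kcal/mol above the minimum at the reactant end of the path, in electronic energy at B3LYP-D3(BJ)/def2-SVP in the gas phase. The blind forecast of 42.0 kcal/mol for the barrier in electronic energy above the minimum at the reactant end of the path at B3LYP-D3(BJ)/def2-SVP in the gas phase proved 3.7 kcal/mol too high.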